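Which groups sit on or next to the reacting atoms in `COc1cccc[c:9]1[O:8]/[CH:6]=[N:7]/C>>COc1cccc[c:9]1[N:7](C)[CH:6]=[O:8]`?

The step drawn here, read from left to right, is a Chapman rearrangement.

C9 is a carbon of a benzene ring, and the ring carbon next to it carries a methoxy group. N7 bears a methyl group, and C6 bears one hydrogen.

What is the molecule on the left? It is an aryl imidate, `C/[N:7]=[CH:6]/[O:8][c:9]1ccccc1OC`: O8 links the ring at C9 to C6, and C6 carries a double bond to N7.

And the molecule on the right? It is a formamide, `COc1cccc[c:9]1[N:7](C)[CH:6]=[O:8]`: N7 stands on the ring at C9, and O8 is the oxygen of the formyl group on C6. Each side is a single neutral molecule, and the two are isomers.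

Which bonds are new on the product side, and which are gone? C9-N7 is the new bond, between the ring carbon and the nitrogen. C9-O8 is lost, the bond between that ring carbon and the oxygen.

What becomes of the two bonds at C6? O8-C6 rises to a double bond. C6-N7 drops to a single bond.

How does the chain of reacting atoms read on each side? On the left it runs C9, O8, C6, N7, with C9 and N7 at its two ends. On the right it runs C9, N7, C6, O8.

A reaction energy here is the product side's energy less the reactant side's, taken between the reactant and the product, each at its lowest located minimum; energies, geometries and harmonic frequencies alike come from B3LYP-D3(BJ)/def2-SVP, gas phase; the class is one in which one molecule becomes another. This step's reaction energy: -22.7 kcal/mol in electronic energy, -22.0 kcal/mol with zero-point energy; the correction is +0.7 kcal/mol. Every vibration keeps some energy even at absolute zero, its zero-point energy; no molecule is gained or lost here, so the correction reflects stiffer or softer vibrations, not more or fewer of them. Taking every class together, over 14,077 computed steps in which one molecule becomes another, none larger than 26 non-hydrogen atoms, the correction has a median of 0.0 kcal/mol, and four in five lie between -0.9 kcal/mol and +1.8 kcal/mol; a step of an unknown class can go by its electronic reaction energy alone, give or take 1.8 kcal/mol. In this one class 151 steps are counted: median correction +0.6 kcal/mol, four fifths of them between +0.3 kcal/mol and +0.8 kcal/mol; this step's own correction lies inside that range. On a further step of the class the estimate of the reaction energy with zero-point energy is its electronic reaction energy plus 0.6 kcal/mol, give or take 0.3 kcal/mol, as far as that range reaches from the median; neither margin says how accurate a reaction energy is at this level: each measures the spread of the correction. Here the rule by the count of molecules leaves -22.7 kcal/mol as it stands, and the calculation gives -22.0 kcal/mol: a gap of 0.7 kcal/mol, inside that rule's margin of 1.8 kcal/mol. The class's rule, worked likewise: -22.7 kcal/mol plus 0.6 kcal/mol gives -22.1 kcal/mol, 0.1 kcal/mol from the computed -22.0 kcal/mol, inside the class's margin of 0.3 kcal/mol; on this step the class's rule is the closer of the two.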